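`[H]/N=[C:4](/OCC)[C:3]#[N:8]`

In both reactions a cyano group and an imine nitrogen sit on the same carbon, C4, and the cyano group turns over to give the isocyanide: `[H]/N=[C:4](/OCC)[C:3]#[N:8]>>CCO[C:4](=N)[N+:8]#[C-:3]` for the ethoxy member and `[H]/N=[C:4](/NCC)[C:3]#[N:8]>>CCN[C:4](=N)[N+:8]#[C-:3]` for the ethylamino member. The drawn structures show what has to happen. C4-C3 breaks, C4-N8 forms, and the three reacting atoms make up a three-membered ring at the transition state. The one change lies in the third group on C4, an ethoxy group in `[H]/N=[C:4](\[C:3]#[N:8])OCC` and an ethylamino group in `[H]/N=[C:4](\[C:3]#[N:8])NCC`. It stands directly on the atom that gives up one bond and takes on the other, and the atom bound to C4 is oxygen in one case and nitrogen in the other. Three questions are open. How high is the barrier in each member? How is the charge spread over C4, C3 and N8 while the cyano group is in transit? Where does the step end?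

A word on conventions is needed at this point: barriers are counted from the minimum at the reactant end of the path; unless something else is named they are given in electronic energy, in the gas phase, at ωB97M-V/def2-TZVP//B3LYP-D3(BJ)/def2-SVP. At this level of theory, going from the ethoxy member to the ethylamino member lowers the barrier by 1.6 kcal/mol, from 49.0 kcal/mol to 47.4 kcal/mol.

For the transition states, charges are IAO charges and bond orders are Wiberg bond orders in the IAO basis, at B3LYP-D3(BJ)/def2-SVP. The exchanged group is bound to C4, and that atom is looked at at the outset. The calculation finds that the charge on C4 at the transition state of the ethoxy member, 0.44 e, is more positive than that at the transition state of the ethylamino member, 0.36 e. C3 is the atom that departs from C4, and here the charge on C3 at the transition state of the ethylamino member, -0.11 e, is more negative than that at the transition state of the ethoxy member, -0.06 e. On the arriving atom the calculation gives a charge of -0.20 e on N8 at the transition state of the ethoxy member and a charge of -0.22 e on N8 at the transition state of the ethylamino member.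

How far have the two bonds at C4 come? By the computed bond orders, the mean share of their change in bond order that the two forming and breaking bonds have made at the transition state of the ethoxy member, 44%, and that at the transition state of the ethylamino member, 45%, are about the same, and the transition state is central in both members. How evenly do they change? On this count the synchronicity at the transition state of the ethoxy member, 0.90, is larger than that at the transition state of the ethylamino member, 0.81. As for the end of the step, the calculation finds that the reaction energy in electronic energy between the minima at the two ends of the path at ωB97M-V/def2-TZVP//B3LYP-D3(BJ)/def2-SVP in the gas phase for the ethoxy member, 15.0 kcal/mol, and that for the ethylamino member, 15.1 kcal/mol, are about the same.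

What comes with the lower barrier in this pair, looking at the charges on the two carbon atoms?

In this pair the lower barrier at ωB97M-V/def2-TZVP goes with the more negative charge on C4 at the transition state.

In this pair the lower barrier goes with the more negative charge on C3 at the transition state.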